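Which bonds have to be made and broken in `C[C:7](=[O:3])[C:6](C1CCC1)=[C:5]=[O:9].C[CH:1]=[O:4]>>C[C:7]1=[C:6](C2CCC2)[C:5](=[O:9])[O:4][C@H:1](C)[O:3]1`?

The step drawn here, read from left to right, is a [4+2] cycloaddition of an alpha-oxoketene with a carbonyl compound to a 1,3-dioxin-4-one.

Two bonds form: O3-C1 and C5-O4. No pair of bonded atoms comes apart; what gives way is one bond of each of three double bonds. C1-O4 drops to a single bond, O3-C7 drops to a single bond and C6-C5 drops to a single bond, while C7-C6 rises to a double bond.

What are the two molecules at these atoms? The alpha-oxoketene carries an acetyl group on C6, with C7 as its carbonyl carbon, O3 as its oxygen and a methyl group on C7. C6 also bears a cyclobutyl group and is doubly bonded to C5, the ketene carbon, which holds O9. The carbonyl compound is acetaldehyde: C1 bears a methyl group and a hydrogen, and O4 is its oxygen.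

What ring results? Its six atoms run C7, C6, C5, O4, C1, O3. C1 now bears two oxygens, a methyl group and a hydrogen, and is drawn as a stereocentre of one configuration. C5 is a carbonyl carbon in the ring, with O9 outside it.

Each barrier stands above the separated molecules; all barriers rest on electronic energies from B3LYP-D3(BJ)/def2-SVP; the geometries are those optimised in the gas phase, and a solvent model enters by single-point energies on them. For this step a barrier of 2.4 kcal/mol in the gas phase stands beside one of 3.9 kcal/mol in a conductor-like polarizable continuum model of toluene, a shift of +1.5 kcal/mol with the change of medium. In the class as counted, 86 steps, the barrier shifts by a median of +1.4 kcal/mol, in eight of ten steps by +0.6 kcal/mol to +1.8 kcal/mol; this step belongs to those counted and lies within that span. As for a further step of this class, add 1.4 kcal/mol to its barrier in the gas phase to estimate the one in the conductor-like model of toluene; the margin that goes with the estimate is 0.8 kcal/mol, the farthest that the span runs from its median; no error of a continuum model is in that margin, only the spread of the shift; more than half of the median shift is margin here (0.8 kcal/mol of 1.4 kcal/mol): the direction carries to a further step, the size much less so. Taking this step as the case, 2.4 kcal/mol plus 1.4 kcal/mol is 3.8 kcal/mol; the calculation in the conductor-like model of toluene gives 3.9 kcal/mol, a distance of 0.1 kcal/mol, inside the margin; with nothing added the gap would be 1.5 kcal/mol.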